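I start with what is drawn: `COC(=O)[CH:6]=[N+:3]=[N-:1].COC(OC)[C:8]#[CH:5]>>COC(=O)[C@@H:6]1[N:3]=[N:1][C:8](C(OC)OC)=[CH:5]1`. On the left, C6 carries an ester group and one hydrogen. C6 is joined to N3, and N3 to the terminal N1. N3 bears a formal plus charge and N1 a formal minus charge. In the other partner, C8 carries a dimethoxymethyl group, and C5 carries one hydrogen and nothing else. C8 and C5 share a triple bond.

Now the right side. I walk round the ring: C6, N3, N1, C8, C5, and back to C6. That is five atoms. The formal charges are gone. No atom has left: everything on the left is on the right. The ester group stays on C6, the dimethoxymethyl group stays on C8, and C5 keeps its hydrogen. C5 now stands between C6 and C8 in the ring. N1 has no carbon neighbour on the left, and on the right it is bonded to C8. So two bonds form: C6-C5 and N1-C8. I write that pairing down and keep it. C6-N3 drops to a single bond. C5-C8 is drawn triple on the left and double on the right. C6 now has four different neighbours: the ester carbon, a hydrogen, N3 and C5.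

As drawn, from left to right, this step is a 1,3-dipolar cycloaddition of a diazo compound to an alkyne.

Terms come next: what follows is electronic energy at B3LYP-D3(BJ)/def2-SVP in the gas phase, with each barrier counted from the complex of the two partners, wherever nothing else is named. The charges are IAO charges and the bond orders are of Wiberg's kind, in the IAO basis.

Now the open matters, one at a time. How high is the climb from the complex? The calculation gives a barrier of 22.0 kcal/mol in electronic energy above the complex of the two partners at B3LYP-D3(BJ)/def2-SVP in the gas phase. Right beside it stands a barrier of 23.5 kcal/mol in electronic energy above the complex of the two partners at ωB97M-V/def2-TZVP//B3LYP-D3(BJ)/def2-SVP in the gas phase.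

Where on the path does the transition state lie? 33% of the stretch of the path in which the bonds change lies before the transition state. Is that early or late? Early or late is judged here by the bond orders: on average the two forming bonds have come 28% of their way at the transition state (early under 40%, late over 60%), which makes it early; the place on the way, in per cent of the stretch, is a second measure. The path runs in one stage.

Next I put my eye on the pair C6 and C5 and the pair N1 and C8. At 25% of the stretch of the path in which the bonds change, the electronic energy at B3LYP-D3(BJ)/def2-SVP in the gas phase is 21.1 kcal/mol above the complex of the two partners, with C6-C5 at 2.30 Å (bond order 0.22), N1-C8 at 2.34 Å (0.19).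

I stay with C6-C5 and N1-C8 and move on along the path. At 100% of that stretch the energy is -28.4 kcal/mol, with C6-C5 at 1.53 Å (bond order 0.99), N1-C8 at 1.52 Å (1.01).

At 100% of that stretch the path is not yet at its end: the energy there lies 9.6 kcal/mol above the minimum at the product end of the path. The calculation finds a -38.0 kcal/mol reaction energy in electronic energy between the minima at the two ends of the path at B3LYP-D3(BJ)/def2-SVP in the gas phase.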